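Across this step every bond stays in place: the fused thienopyrimidine system, the diethylamino group on its pyrimidine ring and the cyclohexane ring all keep their connections from start to end. Start and end share one drawing: `CCN(CC)c1ncnc2s[c:5]([CH:7]3[CH2:1][CH2:6][CH2:3][CH2:4][CH2:2]3)cc12`. OrbMol v2 (a neural network potential) supplied energies and geometries. The moving part is read off the drawing as the six-membered carbon ring C7-C1-C6-C3-C4-C2, with one hydrogen on C7 and two on each other ring member. The single bond C5-C7 ties this ring to the thiophene ring, where C5 stands beside the sulfur and the next ring carbon carries one hydrogen. The motion is a cyclohexane ring passing out of its chair. C5 on C7 is equatorial in the starting chair.

The forecaster, working from the drawing alone, started from the chair, where the substituent met no crowding across the ring, all ring bonds stood staggered, and the arrangement looked like the lowest available. Leaving it meant flattening one end of the ring through a crest shaped roughly like a half-chair, with several ring torsions approaching eclipsing and angles widening, and the forecaster judged that strain almost wholly internal to the ring, which kept the barrier near that of unsubstituted cyclohexane. The thiophene ring offered a wide exterior angle and little bulk near C7, with only the sulfur and one ring hydrogen as neighbours, and it could rotate out of the way of contacts. The diethylamino group lay too far off to take part, and only weak dispersion contacts seemed likely to shift. In the twist-boat a pseudo-equatorial site stood open to the substituent, which left the end form paying little beyond the parent ring's own penalty. A little relief also seemed possible, as the substituted carbon could pick a favourable place in the twist and the crest could keep C7 away from its flattest region. Both estimates were accordingly shaded just under the values of the parent ring.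

The calculation is now set beside that reasoning. The potential aims to copy ωB97M-V in def2-TZVPD. The path followed runs through the ring C7-C1-C6-C3-C4-C2 from one minimum to the next, with the fused system riding on C7. The two minima are a chair and a twist-boat. The ring's puckering amplitude moves from 0.58 Å through 0.58 Å in the transition structure to 0.79 Å. The measure is gas-phase electronic energy, from the starting minimum. The path crosses a saddle point 12.2 kcal/mol above the start. The path started from one initial conformer. For the barrier the forecast came to 10.5 kcal/mol, 1.7 kcal/mol too low. Counted from the start, the final form is 5.9 kcal/mol higher. The guess for the end minus the start, 5.6 kcal/mol, turned out 0.3 kcal/mol too low. That final form holds its place behind 6.3 kcal/mol for the reverse step. This is the first leg of a ring inversion; the way on to the other chair was not computed.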